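`C[C:4](=O)[O:8]/[C:1](C)=[N:9]/c1ccccc1F`

N9-C4 has to be made and O8-C4 has to be broken in `C[C:4](=O)[O:8]/[C:1](C)=[N:9]/c1ccccc1F>>C[C:4](=O)[N:9](c1ccccc1F)[C:1](C)=[O:8]`. The step drawn here, read from left to right, is a Mumm rearrangement.

What is the starting molecule? In `C[C:4](=O)[O:8]/[C:1](C)=[N:9]/c1ccccc1F` an open chain of atoms runs C4, O8, C1, N9. C4 is a carbonyl carbon: it bears a methyl group and a doubly bonded oxygen, and its third bond runs to O8. O8 has two bonds, one to C4 and one to C1. C1 bears a methyl group of its own and stands in a double bond to N9. N9 bears a phenyl ring with one fluorine, placed on the ring carbon next to the point of attachment. The only ring in the molecule is this six-membered carbon ring.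

Which atom changes its partner? O8 and N9 both stand on C1. The acetyl carbon C4 therefore exchanges one neighbour for another, and the two neighbours are attached to the same carbon. C4 keeps its methyl group and its carbonyl oxygen.

What happens at C1? It stays bonded to O8, to N9 and to its methyl group, and the bond orders change. C1-O8 rises to a double bond, and C1-N9 drops to a single bond. The fluorinated ring and both methyl groups stay as drawn, and no hydrogen changes its place.

What is new in `C[C:4](=O)[N:9]([C:1](C)=[O:8])c1ccccc1F`? N9 now bears three carbons, C1, C4 and a ring carbon, and O8 is a carbonyl oxygen on C1. Two carbonyl groups thus stand on one nitrogen.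

Electronic energies in the gas phase, barriers from the reactant at its lowest located minimum; both levels on geometries from B3LYP-D3(BJ)/def2-SVP. 16.6 kcal/mol at B3LYP-D3(BJ)/def2-SVP, 16.3 kcal/mol at B3LYP-D3(BJ)/def2-TZVP: this step's barrier moves by -0.3 kcal/mol between the two. Among the 52 steps of its class computed alike the median move is 0.0 kcal/mol; between -0.5 kcal/mol and +0.5 kcal/mol lie eight of ten: this step lies inside that span. The class's median move, 0.0 kcal/mol, is small: what counts on a next step of this class computed alike is the allowance: the barrier at B3LYP-D3(BJ)/def2-SVP with the median added came within 0.5 kcal/mol of the barrier at B3LYP-D3(BJ)/def2-TZVP in eight of ten or more of these steps. On this step itself 16.6 kcal/mol with the median added gives 16.6 kcal/mol, 0.3 kcal/mol from the 16.3 kcal/mol at B3LYP-D3(BJ)/def2-TZVP: within that allowance; taken as it is, the barrier at B3LYP-D3(BJ)/def2-SVP misses that at B3LYP-D3(BJ)/def2-TZVP by 0.3 kcal/mol; this step is one of the 52 steps counted.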